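What is "the barrier" of `CC(C)(C)[C+]([CH:1]=[CH2:2])/[CH:3]=[CH:4]/Cl>>CC(C)(C)C1=[CH:3][C@@H:4](Cl)[CH2:2][CH+:1]1`, when one saddle point can apparently be quoted as several different numbers?

Let us start with the bonds. C2-C4 forms, and it is the one new bond that the drawing asks for. C2-C1 drops to a single bond, and C3-C4 drops to a single bond. The reactant carries its positive charge, as drawn, on the carbon that bears the tert-butyl group and joins C1 and C3. In the product that carbon has a double bond to C3, and the charge is drawn on C1. The chlorine stays on C4. The product holds a five-membered ring.

The step drawn here, read from left to right, is a 4 pi electrocyclic ring closure of a pentadienyl cation.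

So three questions are open. How high does the saddle point stand above the reactant? How far does that height move from one kind of energy to the next? And how far does it move from one level to the next? Every number below belongs to the same saddle point.

We need a convention for the answer: the level is ωB97M-V/def2-TZVP//B3LYP-D3(BJ)/def2-SVP in the gas phase and the energies are given in electronic energy, unless something else is named; a barrier is counted from the reactant at its lowest located minimum. On that footing the step has a barrier in electronic energy above the reactant at its lowest located minimum at ωB97M-V/def2-TZVP//B3LYP-D3(BJ)/def2-SVP in the gas phase that comes to 9.2 kcal/mol.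

Now go through the kinds of energy one at a time. With zero-point energy included, the step shows a barrier in electronic energy with zero-point energy above the reactant at its lowest located minimum at ωB97M-V/def2-TZVP//B3LYP-D3(BJ)/def2-SVP in the gas phase that comes to 8.6 kcal/mol. Enthalpy comes next, and the calculation gives a barrier in enthalpy above the reactant at its lowest located minimum at ωB97M-V/def2-TZVP//B3LYP-D3(BJ)/def2-SVP in the gas phase that comes to 8.0 kcal/mol. For free energy, the step has a barrier in free energy (harmonic, 1 atm) above the reactant at its lowest located minimum at ωB97M-V/def2-TZVP//B3LYP-D3(BJ)/def2-SVP in the gas phase that comes to 9.1 kcal/mol.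

You may ask about the low modes. The treatment after Grimme places each vibration's entropy between that of a harmonic oscillator and that of a free rotor, the softer the vibration the closer to the rotor, while zero-point energy and enthalpy stay harmonic. With that treatment, the step has a barrier in free energy (low modes after Grimme, 1 atm) above the reactant at its lowest located minimum at ωB97M-V/def2-TZVP//B3LYP-D3(BJ)/def2-SVP in the gas phase that comes to 9.2 kcal/mol.

The standard state remains. The harmonic treatment gives a barrier in free energy (harmonic, 1 M) above the reactant at its lowest located minimum at ωB97M-V/def2-TZVP//B3LYP-D3(BJ)/def2-SVP in the gas phase that comes to 9.1 kcal/mol. The treatment after Grimme gives a barrier in free energy (low modes after Grimme, 1 M) above the reactant at its lowest located minimum at ωB97M-V/def2-TZVP//B3LYP-D3(BJ)/def2-SVP in the gas phase that comes to 9.2 kcal/mol.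

Now hold the geometries and turn to the level. On the geometries optimised at B3LYP-D3(BJ)/def2-SVP, the saddle point's and those of the minima on both sides, the barrier in electronic energy above the reactant at its lowest located minimum in the gas phase comes to 11.2 kcal/mol at B3LYP-D3(BJ)/def2-SVP, 10.7 kcal/mol at B3LYP-D3(BJ)/6-31G(d), 10.1 kcal/mol at ωB97X-D/def2-SVP, 10.4 kcal/mol at ωB97X-D/def2-TZVP and 9.2 kcal/mol at ωB97M-V/def2-TZVP. Take the geometry's own level as the reference for each comparison. To begin with, going from B3LYP-D3(BJ)/def2-SVP to B3LYP-D3(BJ)/6-31G(d)//B3LYP-D3(BJ)/def2-SVP, in electronic energy in the gas phase, moves the barrier, counted from the reactant at its lowest located minimum, by 0.5 kcal/mol, which counts as about the same. Next, going from B3LYP-D3(BJ)/def2-SVP to ωB97X-D/def2-SVP//B3LYP-D3(BJ)/def2-SVP, in electronic energy in the gas phase, lowers the barrier, counted from the reactant at its lowest located minimum, by 1.1 kcal/mol. Finally, going from B3LYP-D3(BJ)/def2-SVP to ωB97X-D/def2-TZVP//B3LYP-D3(BJ)/def2-SVP, in electronic energy in the gas phase, moves the barrier, counted from the reactant at its lowest located minimum, by 0.8 kcal/mol, which counts as about the same.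

That leaves the question of where the step leads. The step has a reaction energy in electronic energy between the minima at the two ends of the path at ωB97M-V/def2-TZVP//B3LYP-D3(BJ)/def2-SVP in the gas phase that comes to -11.4 kcal/mol. It also has a reaction energy in electronic energy between the minima at the two ends of the path at B3LYP-D3(BJ)/def2-SVP in the gas phase that comes to -7.0 kcal/mol.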